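`C[C@@H:1](c1c(F)c(F)c(F)c(F)c1F)[OH:6].COC[CH:2]=[O:5]`

How far does the barrier of this step differ from one level of theory to the next?

Let us start with the drawing, because the structures tell us what has to be asked. C1 carries a methyl group, a benzene ring with five fluorine atoms, the hydrogen H1 and the oxygen O6, and O6 carries the hydrogen H6. C2 is an aldehyde carbon: it carries a methoxymethyl group, one hydrogen of its own and a double bond to O5. The whole step as drawn is `C[C@@H:1](c1c(F)c(F)c(F)c(F)c1F)[OH:6].COC[CH:2]=[O:5]>>C[C:1](c1c(F)c(F)c(F)c(F)c1F)=[O:6].COC[CH2:2][OH:5]`.

As drawn, from left to right, this step is an uncatalysed transfer of two hydrogens from an alcohol to a carbonyl group.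

Now read across the arrow. H1 leaves C1 and ends on C2, while H6 leaves O6 and ends on O5. So two bonds form, H1-C2 and H6-O5, and two break, H1-C1 and O6-H6. C1-O6 rises to a double bond, and C2-O5 drops to a single bond. On the right, C1 carries the methyl group, the ring and the double bond to O6. C2 carries the methoxymethyl group, two hydrogens and O5, which now bears the former H6.

That leaves two open questions. How high is the saddle point of this exchange, and how far does the number differ from level to level?

The saddle point and the minima on both sides were optimised at B3LYP-D3(BJ)/def2-SVP, and every other level here is a single point on those structures. Energies are given in electronic energy at B3LYP-D3(BJ)/def2-SVP in the gas phase and a barrier is counted from the separated molecules, unless something else is named.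

We will go one level at a time and take each shift before any barrier. Going from B3LYP-D3(BJ)/def2-SVP to B3LYP/6-31G(d)//B3LYP-D3(BJ)/def2-SVP, in electronic energy in the gas phase, raises the barrier, counted from the separated molecules, by 11.2 kcal/mol. Turning to the remaining level, going from B3LYP-D3(BJ)/def2-SVP to ωB97M-V/def2-TZVP//B3LYP-D3(BJ)/def2-SVP, in electronic energy in the gas phase, raises the barrier, counted from the separated molecules, by 10.5 kcal/mol.

What, then, are the barriers themselves? In the calculation, one set of structures, the saddle point and the minima on both sides as optimised at B3LYP-D3(BJ)/def2-SVP, gives a barrier in electronic energy above the separated molecules in the gas phase of 17.3 kcal/mol at B3LYP-D3(BJ)/def2-SVP, 28.5 kcal/mol at B3LYP/6-31G(d) and 27.8 kcal/mol at ωB97M-V/def2-TZVP.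

One question remains: what separates the two sides of the arrow in energy? The calculation has a reaction energy that comes to -4.4 kcal/mol between the separate, relaxed molecules of the two sides, in electronic energy at B3LYP-D3(BJ)/def2-SVP in the gas phase. Next stands a reaction energy that comes to -5.8 kcal/mol between the separate, relaxed molecules of the two sides, in electronic energy at B3LYP/6-31G(d)//B3LYP-D3(BJ)/def2-SVP in the gas phase. The last entry is a reaction energy that comes to -3.7 kcal/mol between the separate, relaxed molecules of the two sides, in electronic energy at ωB97M-V/def2-TZVP//B3LYP-D3(BJ)/def2-SVP in the gas phase.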